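As drawn, the nitrile oxide `C[C:6]#[N+:5][O-:4]` carries a methyl group on C6, a formal positive charge on N5 and a formal negative charge on O4. In the alkene `COC(=O)[C:1](Br)=[CH2:2]`, C1 bears a bromine atom and a methyl ester group, while C2 is an unsubstituted methylene end. The product `COC(=O)[C@@:1]1(Br)[O:4][N:5]=[C:6](C)[CH2:2]1` contains a ring of five atoms. C6-C2 forms and O4-C1 forms, C2-C1 drops to a single bond, C6-N5 drops to a double bond, and C1 becomes a centre with four different neighbours.

The forecaster reasoned that the ester group should speed the addition by making the alkene a better acceptor. It thought that the bromine would add polarisation, and that the quaternary carbon made next to bromine and ester would push the barrier up slightly. For the reaction energy, the forecaster argued that trading multiple bonds for two new single bonds in an unstressed ring should release much energy. It expected the substituted centre at C1 to take some of that release away.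

A convention is needed at this point: barriers are counted from the separated molecules; unless something else is named they are given in electronic energy, in the gas phase, at ωB97M-V/def2-TZVP//B3LYP-D3(BJ)/def2-SVP. For this saddle point the calculation gives a barrier in electronic energy above the separated molecules at ωB97M-V/def2-TZVP//B3LYP-D3(BJ)/def2-SVP in the gas phase that comes to 11.1 kcal/mol. On the height of the step, the blind forecast of 12.0 kcal/mol for the barrier in electronic energy above the separated molecules at ωB97M-V/def2-TZVP//B3LYP-D3(BJ)/def2-SVP in the gas phase lies 0.9 kcal/mol over the calculated value and counts as a hit. The product side lies at a -50.1 kcal/mol reaction energy in electronic energy between the separate, relaxed molecules of the two sides at ωB97M-V/def2-TZVP//B3LYP-D3(BJ)/def2-SVP in the gas phase. The blind forecast of -44.0 kcal/mol for the reaction energy in electronic energy between the separate, relaxed molecules of the two sides at ωB97M-V/def2-TZVP//B3LYP-D3(BJ)/def2-SVP in the gas phase lies 6.1 kcal/mol over the calculated value.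

The same stationary points can be evaluated at other levels: with the saddle point and the minima on both sides kept as optimised at B3LYP-D3(BJ)/def2-SVP, the barrier in electronic energy above the separated molecules in the gas phase comes to 6.0 kcal/mol at B3LYP-D3(BJ)/def2-SVP, 5.9 kcal/mol at PBE0-D3(BJ)/def2-SVP, 10.3 kcal/mol at ωB97X-D/def2-SVP and 11.1 kcal/mol at ωB97M-V/def2-TZVP. Set against the level of the geometries, going from B3LYP-D3(BJ)/def2-SVP to PBE0-D3(BJ)/def2-SVP//B3LYP-D3(BJ)/def2-SVP, in electronic energy in the gas phase, moves the barrier, counted from the separated molecules, by 0.1 kcal/mol, which counts as about the same. For the range-separated functional in the same basis, going from B3LYP-D3(BJ)/def2-SVP to ωB97X-D/def2-SVP//B3LYP-D3(BJ)/def2-SVP, in electronic energy in the gas phase, raises the barrier, counted from the separated molecules, by 4.3 kcal/mol.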